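`C[Si:5](C)(C)[C@@H:8]1[CH:9]=[CH:6][CH:1]=[C:2]1c1ccco1`

Look at the two drawn molecules, and you see the same five-membered carbon ring in both. C8 carries a hydrogen and the trimethylsilyl group. C2, its ring neighbour, carries the group that varies: a 2-furyl ring in `C[Si:5](C)(C)[C@@H:8]1[CH:9]=[CH:6][CH:1]=[C:2]1c1ccco1` and an ethoxy group in `CCO[C:2]1=[CH:1][CH:6]=[CH:9][C@@H:8]1[Si:5](C)(C)C`. What has to happen? The silicon leaves C8 and lands on C2, so Si5-C2 forms and Si5-C8 breaks. Around the ring, C8-C9 and C1-C6 each rise to a double bond, while C2-C1 and C6-C9 each drop to a single bond. Where, then, is the change you are studying? It sits directly on C2, an atom that gains a bond.

What would you predict from the structures alone? The forecaster pictured silicon bridging C8 and C2 in the transition state. It reasoned that the ring would take on partial negative character there. The forecaster reasoned that the 2-furyl group could delocalise that charge. It argued that the ethoxy group would resist negative character at C2. The forecaster assumed that the stabilisation of the enol ether would be lost when C2 became saturated. It judged that the conjugation of the furyl ring with the diene would be given up more easily. The forecaster concluded that the 2-furyl member would have the lower barrier and that a definite gap would separate the two members.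

Unless something else is named, an energy here is an electronic energy at ωB97M-V/def2-TZVP on geometries from B3LYP-D3(BJ)/def2-SVP in the gas phase, and a barrier is counted from the reactant at its lowest located minimum. The blind forecast that the 2-furyl member would have the lower barrier holds: the barrier in electronic energy above the reactant at its lowest located minimum at ωB97M-V/def2-TZVP//B3LYP-D3(BJ)/def2-SVP in the gas phase for the ethoxy member, 21.4 kcal/mol, is higher than that for the 2-furyl member, 15.4 kcal/mol. Concerning the size of that gap, the blind forecast of 3.0 kcal/mol for the gap by which the 2-furyl member would lie below the other, both barriers taken in electronic energy above the reactant at its lowest located minimum at ωB97M-V/def2-TZVP//B3LYP-D3(BJ)/def2-SVP in the gas phase, came out 3.0 kcal/mol too small. Passing from the 2-furyl group to the ethoxy group on C2, the barrier in electronic energy above the reactant at its lowest located minimum at ωB97M-V/def2-TZVP//B3LYP-D3(BJ)/def2-SVP in the gas phase of the ethoxy member lies 6.0 kcal/mol above that of the 2-furyl member.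

Now you turn to the two transition states. Take Si5-C2, the bond that forms on the carbon with the varied group, then Si5-C8, the bond that breaks. How far has each one come? By bond order is meant the Wiberg bond order in the IAO basis, at B3LYP-D3(BJ)/def2-SVP. Set side by side, the two members are about the same in the mean share of their change in bond order that the two forming and breaking bonds have made, the share of its change in bond order that Si5-C2 has made, the share of its change in bond order that Si5-C8 has made and the synchronicity, all at the transition state. And where on the path do the two saddle points stand? The transition state is central in both members.

Where does each step end? The reaction energy in electronic energy between the separate, relaxed molecules of the two sides at ωB97M-V/def2-TZVP//B3LYP-D3(BJ)/def2-SVP in the gas phase for the 2-furyl member, 5.3 kcal/mol, is lower than that for the ethoxy member, 11.5 kcal/mol. Take one last look at the two members, where the barrier in electronic energy above the reactant at its lowest located minimum at B3LYP-D3(BJ)/def2-SVP in the gas phase for the ethoxy member, 22.7 kcal/mol, is higher than that for the 2-furyl member, 17.4 kcal/mol.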